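What barrier, what lengths for the changing bonds and what kind of transition state belong to the step `C=[CH:2][CH:5](O)[CH:9](C)[NH:6]N>>C/[CH:9]=[CH:5]\O.C=[CH:2][NH:6]N`?

The forecaster pictured a four-centre rearrangement in which N6 would migrate from C9 to C2 as the carbon chain was cut. In the drawing, C2 is the inner carbon of the vinyl group, C5 carries the hydroxyl group, and C9 carries the methyl group and N6, which in turn bears a second nitrogen. The bonds C5-C2 and C9-N6 break, the new bond N6-C2 forms, and C5-C9 rises to a double bond, all within a ring of four reacting atoms. The products are `C/[CH:9]=[CH:5]\O`, in which C5 and C9 are joined by the double bond and C5 keeps the hydroxyl group, and `C=[CH:2][NH:6]N`, in which N6 is bonded to the vinyl carbon C2.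

The forecaster reasoned that a concerted four-electron cyclic shift would have no orbital-symmetry allowance in a suprafacial geometry. It expected the barrier to exceed that of a six-electron retro-ene process and to lie in the range of forbidden sigma-bond metatheses. The forecaster argued that the substituents would moderate this somewhat. The hydroxyl group on C5 should donate into the developing pi bond between C9 and C5 and should help expel C2. The forecaster thought that the lone pair and the adjacent nitrogen would make N6 a reasonably good migrating nucleophile toward C2. The vinyl group should let C2 accept the incoming nitrogen and keep its double bond. These effects were thought to keep the barrier from being extreme.

For the geometry of a synchronous cyclic exchange, the forecaster expected the breaking C9-N6 bond to be clearly stretched. It expected the forming N6-C2 bond to be still somewhat longer. The forecaster concluded that bond breaking and bond making would be nearly balanced in the four-centre array, and that the transition state would lie centrally along the path.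

Height comes first, and here barriers are counted from the minimum at the reactant end of the path; unless something else is named they are given in electronic energy, in the gas phase, at ωB97M-V/def2-TZVP//B3LYP-D3(BJ)/def2-SVP. With the saddle point and the minima on both sides kept as optimised at B3LYP-D3(BJ)/def2-SVP, the barrier in electronic energy above the minimum at the reactant end of the path in the gas phase comes to 77.3 kcal/mol at B3LYP-D3(BJ)/def2-SVP, 83.3 kcal/mol at M06-2X/def2-TZVP and 83.9 kcal/mol at ωB97M-V/def2-TZVP. The blind forecast of 55.0 kcal/mol for the barrier in electronic energy above the minimum at the reactant end of the path at ωB97M-V/def2-TZVP//B3LYP-D3(BJ)/def2-SVP in the gas phase came out 28.9 kcal/mol too low. Across the step, the calculation has a 7.6 kcal/mol reaction energy in electronic energy between the minima at the two ends of the path at ωB97M-V/def2-TZVP//B3LYP-D3(BJ)/def2-SVP in the gas phase.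

Now the geometry of the saddle point, which has a single imaginary frequency of 459i cm-1. For the forming bond, the optimised structures have an N6-C2 distance of 1.37 Å at the product end of the path and an N6-C2 distance of 1.52 Å at the transition state. The forecast of 2.15 Å for N6-C2 came out 0.63 Å too long. The breaking bond to C9 starts from a C9-N6 distance of 1.46 Å at the reactant end of the path and reaches a C9-N6 distance of 1.97 Å at the transition state. The forecast of 2.00 Å for C9-N6 came out 0.03 Å too long, which counts as a hit. The remaining bond of the ring goes from a C5-C2 distance of 1.50 Å at the reactant end of the path to a C5-C2 distance of 1.71 Å at the transition state.

Next comes the look of the transition state, and here the bond orders are of Wiberg's kind, in the IAO basis and the charges are IAO charges, at B3LYP-D3(BJ)/def2-SVP. The saddle point carries an N6-C2 bond order of 0.87 at the transition state, a C5-C2 bond order of 0.71 and a C9-N6 bond order of 0.47, beside a C5-C9 bond order of 1.11. On the nitrogen that migrates, the calculation has a charge of -0.31 e on N6 at the reactant end of the path and a charge of -0.15 e on N6 at the transition state. The motion of the saddle point itself is carried by one bond in particular: C9-N6 makes up 84% of the stretching of the three forming and breaking bonds in the imaginary mode. Bond by bond, N6-C2 has covered 71% of the way to its product bond order at the transition state. For the carbon-carbon bond that breaks, C5-C2 has covered 30% of the way to its product bond order. C9-N6 has covered 53% of the way to its product bond order. The making of N6-C2 thus runs further ahead of the bond breaking than in the nearly balanced exchange that the forecaster expected. Along the path the bonds change in one stage, and along the path C9-N6 lags behind N6-C2. The three forming and breaking bonds have made 51% of their change in bond order on average at the transition state. The blind forecast that the transition state would be central holds: the transition state is central.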